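Question: for the rearrangement `N[C@:8](N[CH3:1])([OH:2])[CH:6]=[O:3]>>N[C:8](N[CH2:1][CH2:6][OH:3])=[O:2]`, what did a forecast from the structures alone say about the barrier, two bond lengths and the character of the transition state, and what does the calculation give?

The forecaster could see the two drawn structures, the reactant `[CH3:1]N[C@@:8](N)([OH:2])[CH:6]=[O:3]` and the product `N[C:8](=[O:2])N[CH2:1][CH2:6][OH:3]`, and the roster of bonds that change. No energy, no length and no bond order of the calculation was available to it. What the drawings show is this. In the reactant C8 carries two nitrogen atoms, the hydroxyl group made of O2 and H2, and the formyl carbon C6 with its oxygen O3. One of the nitrogen atoms bears the methyl carbon C1, to which H1 is bonded. Between reactant and product C1-H1 breaks, C8-C6 breaks and O2-H2 breaks. In exchange C6-H1 forms, O3-H2 forms and C1-C6 forms. C6-O3 drops to a single bond and C8-O2 rises to a double bond. The methyl group on nitrogen has become a hydroxyethyl chain.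

The forecaster reasoned that a carbon-carbon cleavage joined to the shift of two hydrogens would force a tight cyclic arrangement. It reasoned that a hydrogen moving between two carbons would add a large cost of its own. The forecaster thought that the gain from the new carbonyl group would come too late to relieve the barrier by much, so a very costly step was expected. For C8-C6 the forecaster expected a bond largely severed at the transition state, because the formyl group would have to swing over to C1 before the hydrogen transfers could finish. For C1-H1 the forecaster expected a bond stretched but partly bound. The forecaster judged that a carbon-carbon cleavage far along, weighed against hydrogen transfers of intermediate degree, should give a central transition state.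

Now the calculation, beginning with geometry. In the reactant it gives C1-H1 measuring 1.10 Å in the reactant as the data set optimised it, C8-C6 measuring 1.54 Å and O2-H2 measuring 0.98 Å. The saddle point shows lengths of 1.46 Å for C1-H1 and 1.90 Å for C8-C6 and 1.62 Å for O2-H2 and 1.23 Å for C6-H1 and 1.04 Å for O3-H2 and 1.93 Å for C1-C6 at the transition state. For reference, the product has C6-H1 measuring 1.10 Å in the product as the data set optimised it, O3-H2 measuring 0.99 Å and C1-C6 measuring 1.54 Å.

How far has each bond changed at the saddle point? A word on the measure: charges are IAO charges and bond orders are Wiberg bond orders in the IAO basis, at B3LYP-D3(BJ)/def2-SVP on the data set's geometries. For the proton between the two oxygen atoms: O2-H2 stands at 88% of its change in bond order at the transition state, and O3-H2 stands at 87% of its change in bond order. For the hydrogen between the two carbon atoms: C1-H1 stands at 68% of its change in bond order, and C6-H1 stands at 59% of its change in bond order. For the two carbon-carbon bonds: C8-C6 stands at 44% of its change in bond order, and C1-C6 stands at 42% of its change in bond order. Setting the oxygen-bound proton beside the carbon skeleton: O2-H2 is further along than C8-C6 at the transition state, and O3-H2 is further along than C1-C6 at the transition state. Over the whole set, on average the several forming and breaking bonds stand at 64% of their change in bond order at the transition state. The charges at the formyl carbon give C6 with a charge of 0.21 e in the reactant as the data set optimised it and then C6 with a charge of -0.09 e at the transition state.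

The energies need a convention: unless something else is named, an energy here is an electronic energy at B97-D3/def2-mSVP in the gas phase, and a barrier is counted from the reactant as the data set optimised it. Bond orders, charges and any energy named at B3LYP-D3(BJ)/def2-SVP are ours, on the geometries of the data set of Grambow, Pattanaik and Green; the energies at B97-D3/def2-mSVP are that set's own; it checked that the motion of the imaginary mode fits the bonds that change, and it reports no path followed down from the saddle point. The data set lists this step in the opposite direction: the side told here as the reactant is the one that it lists as the product, and the barrier told here is counted from the data set's own energies of the saddle point and of that side. The calculation gives a barrier in electronic energy at B97-D3/def2-mSVP in the gas phase (above the reactant as the data set optimised it) that comes to 85.8 kcal/mol. For the balance of the two sides it gives a reaction energy in electronic energy at B97-D3/def2-mSVP in the gas phase (between the two sides as the data set optimised them) that comes to -26.7 kcal/mol. The way back has a 112.5 kcal/mol reverse barrier in electronic energy at B97-D3/def2-mSVP in the gas phase (above the product as the data set optimised it).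

The verdicts follow, item by item. On the barrier: the blind forecast of 85.0 kcal/mol for the barrier in electronic energy at B97-D3/def2-mSVP in the gas phase (above the reactant as the data set optimised it) came out 0.8 kcal/mol too low, which counts as a hit. On the methyl carbon-hydrogen bond: the blind forecast of 1.40 Å for C1-H1 at the transition state came out 0.06 Å too short, which counts as a hit. On the breaking carbon-carbon bond: the forecast of 2.15 Å for C8-C6 came out 0.25 Å too long. On the character of the transition state: the blind forecast that the transition state would be central does not hold: the transition state is late.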